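`CO[C@@H:9]1[C:7](=O)[CH:3]=[C:4]1O[Si](C)(C)C>>CO/[CH:9]=[C:4](/O[Si](C)(C)C)[CH:3]=[C:7]=O`

`CO[C@@H:9]1[C:7](=O)[CH:3]=[C:4]1c1ccc(Br)cc1>>CO/[CH:9]=[C:4](/c1ccc(Br)cc1)[CH:3]=[C:7]=O`

Read from left to right, both reactions drawn here are of one class: each is an electrocyclic ring opening of a cyclobutenone to a vinylketene.

In both reactions the reactant has the same core: a four-membered carbon ring that holds a ketone, one ring double bond and a saturated ring carbon bearing a methoxy group and a hydrogen. Among the labelled atoms, C7 is the carbonyl carbon, C3 the alkene carbon with a hydrogen, C4 the second alkene carbon, and C9 the methoxy-bearing carbon, which is joined to C4 and C7. The same change runs through the trimethylsiloxy member and the 4-bromophenyl member. The C7-C9 bond breaks, and no new bond forms between atoms that were apart. In the same step C3-C4 drops to a single bond, while C4-C9 and C7-C3 each rise to a double bond. The one group that differs sits on C4: a trimethylsiloxy group, bound through its oxygen, in the trimethylsiloxy member, and a 4-bromophenyl group, bound through a ring carbon, in the 4-bromophenyl member. C4 belongs to both C3-C4 and C4-C9, and it is directly bonded to C9, one end of the breaking bond. Each product is an open chain: C7 keeps its oxygen as the ketene end, C3 links it to C4, and C9 carries the methoxy group at the other end.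

Both levels use one set of geometries, optimised at B3LYP-D3(BJ)/def2-SVP; the two barriers have the same kind of zero: the reactant at its lowest located minimum; a gap is called only where it is larger than 1.0 kcal/mol; electronic energy and the gas phase apply to every barrier here. The trimethylsiloxy member comes to a barrier of 37.5 kcal/mol at M06-2X/def2-TZVP, the 4-bromophenyl member to one of 36.2 kcal/mol; the 4-bromophenyl member's is the lower by 1.3 kcal/mol. For the trimethylsiloxy member the barrier at ωB97M-V/def2-TZVP is 38.7 kcal/mol, for the 4-bromophenyl member it is 37.3 kcal/mol: the 4-bromophenyl member has the lower barrier, by 1.4 kcal/mol. Set against M06-2X/def2-TZVP, ωB97M-V/def2-TZVP moves the trimethylsiloxy member's barrier by +1.2 kcal/mol and the 4-bromophenyl member's by +1.1 kcal/mol; taken as the 4-bromophenyl member's barrier less the trimethylsiloxy member's, the gap is -1.3 kcal/mol at M06-2X/def2-TZVP and -1.4 kcal/mol at ωB97M-V/def2-TZVP, a move of 0.1 kcal/mol. Over 350 counted pairs, made of 307 reactions of this class, the median size of a barrier's move is 0.8 kcal/mol, that of a gap's move 0.2 kcal/mol; 0.4 kcal/mol or less is the move of eight gaps in ten; the order that is called at M06-2X/def2-TZVP, in 223 pairs, stands at ωB97M-V/def2-TZVP in 205, is turned round in none and is too close to call in 18; this pair is among those counted. When a further pair of the class is taken up, what the gap is at M06-2X/def2-TZVP serves as the estimate at ωB97M-V/def2-TZVP, and eight of ten stay within 0.4 kcal/mol of that; a barrier by itself moves by 0.8 kcal/mol in the median, at least twice as far as a gap (0.2 kcal/mol); how true either level is lies outside these numbers. For this pair the gap's move is 0.1 kcal/mol: within the 0.4 kcal/mol that covers eight cases of ten; the 4-bromophenyl member has the lower barrier at M06-2X/def2-TZVP and at ωB97M-V/def2-TZVP alike: the order holds.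

How often such an estimate holds was counted on some computed cases of the class; for further cases it may hold less often.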